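The forecaster could see the structures, the bonds that change, the level and the medium, and it could see no number of the calculation. That is where a chemist stands with two bottles and a plan. The drawing is this: `C[CH:2]=[N+:8]=[N-:5].CCOC(=O)C[C:9]#[CH:3]>>CCOC(=O)C[C:9]1=[CH:3][N:5]=[N:8][C@@H:2]1C`.

The step drawn here, read from left to right, is a 1,3-dipolar cycloaddition of a diazo compound to an alkyne.

Partner A is `C[CH:2]=[N+:8]=[N-:5]`, which bears C2, N5 and N8, and partner B is `[CH:3]#[C:9]CC(=O)OCC`, which bears C3 and C9.

Read the drawing before anything else. C2 carries a methyl group, C9 carries a methylene that leads to the ester group, and C3 is the bare end of the alkyne with its one hydrogen. C2-C9 forms and N5-C3 forms, so the three atoms of partner A and the two alkyne carbons close up. The new ring holds five atoms: C2, C9, C3, N5 and N8. The triple bond between C9 and C3 is drawn double in the product, the double bond between C2 and N8 is drawn single, and the two nitrogens stay joined by a double bond.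

From there the forecaster reasoned that the methyl group would make C2 a good nucleophile. The forecaster judged the alkyne almost unactivated with its ester group one carbon removed. It reasoned that pairing the methyl-bearing C2 with the substituted C9 would be the less comfortable of the two orientations. It expected this pairing and a mild electronic mismatch to push the barrier up. The forecaster reasoned that C2 would lead the attack, so C2-C9 should be the tighter of the two forming bonds at the transition state and N5-C3 should be the looser. The forecaster reasoned that trading two pi bonds for two sigma bonds and closing a ring would make the step strongly exothermic. It expected a transition state that would look like the separated reactants, with long forming bonds, and would count as early.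

Now the computed structure. The saddle point carries a single imaginary frequency of 462i cm-1, and along the path the bonds change in one stage. Start at the carbon end, where the optimised structure has a C2-C9 distance of 2.27 Å at the transition state. The forecast of 2.28 Å for C2-C9 proved 0.01 Å too long, which counts as a hit. At the nitrogen end there is an N5-C3 distance of 2.33 Å. The forecast of 2.40 Å for N5-C3 proved 0.07 Å too long, which counts as a hit. For scale, the path ends with a C2-C9 distance of 1.50 Å at the product end of the path and an N5-C3 distance of 1.42 Å.

Energy is the next question. Energies are given in electronic energy at ωB97M-V/def2-TZVP//B3LYP-D3(BJ)/def2-SVP in the gas phase and a barrier is counted from the separated molecules, unless something else is named. Over the whole step the calculation has a reaction energy of -61.0 kcal/mol in electronic energy between the separate, relaxed molecules of the two sides at ωB97M-V/def2-TZVP//B3LYP-D3(BJ)/def2-SVP in the gas phase. The price of the saddle point comes in two parts, bending and contact: the 15.6 kcal/mol of electronic energy to distort partner A, the 11.3 kcal/mol of electronic energy to distort partner B and the electronic interaction energy of -16.0 kcal/mol between them add up to the barrier of 10.9 kcal/mol in electronic energy above the separated molecules at B3LYP-D3(BJ)/def2-SVP in the gas phase. The working figure for the climb is a 14.7 kcal/mol barrier in electronic energy above the separated molecules at ωB97M-V/def2-TZVP//B3LYP-D3(BJ)/def2-SVP in the gas phase. The blind forecast of 19.0 kcal/mol for the barrier in electronic energy above the separated molecules at ωB97M-V/def2-TZVP//B3LYP-D3(BJ)/def2-SVP in the gas phase proved 4.3 kcal/mol too high.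

On the frontier orbitals, the gap from the HOMO of partner A to the LUMO of partner B at B3LYP-D3(BJ)/def2-SVP, 5.7 eV, is smaller than the gap from the HOMO of partner B to the LUMO of partner A at B3LYP-D3(BJ)/def2-SVP, 6.0 eV.

Bonding and charge come next. Bond orders are Wiberg bond orders in the IAO basis and charges are IAO charges, at B3LYP-D3(BJ)/def2-SVP. Between the two molecules, partner A has given up 0.11 e of charge at the transition state and partner B has taken up 0.11 e of charge at the transition state. The bond order of C2-C9 at the transition state, 0.29, and that of N5-C3, 0.26, are about the same. C2-C9 has covered 29% of the way to its product bond order at the transition state, and N5-C3 has covered 23% of the way to its product bond order. The two forming bonds have made 26% of their change in bond order on average. The blind forecast that the transition state would be early holds: this is an early transition state.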